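`CC(=O)OC[C:4](=[CH2:9])[CH2:5][S@@:8](C)=[O:6]`

Sulfur S8 carries a methyl group and the oxygen O6, and it sits on the methylene carbon C5, next door to the alkene carbon C4: `CC(=O)OC[C:4](=[CH2:9])[CH2:5][S@@:8](C)=[O:6]>>CC(=O)OC[C:4]([CH2:9][O:6][S:8]C)=[CH2:5]`. The step drawn here, read from left to right, is a [2,3]-sigmatropic rearrangement of an allylic sulfoxide or selenoxide (the Mislow-Evans type).

The molecule on the left is an allylic methyl sulfoxide. Its C4 is double-bonded to the end methylene C9, and it also carries C5 and a second methylene that holds an acetate ester. S8 is drawn as a stereocentre on this side. The molecule on the right is a methyl sulfenate ester: S8 keeps its methyl group and is joined to O6, and O6 is joined to C9. Its alkene lies between C4 and the end methylene C5, and the sulfur of this molecule has no stereo mark. The new bond is C9-O6, which forms between the sulfoxide oxygen and the alkene end that had no link to sulfur. C5-S8 breaks, and C5 ends up with no sulfur on it. C4-C5 rises to a double bond. C9-C4 drops to a single bond. S8-O6 drops to a single bond. At the transition state the reacting atoms C4, C5, S8, O6 and C9 form a ring of five atoms.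

One set of geometries, optimised at B3LYP-D3(BJ)/def2-SVP, serves both levels; each reaction energy is taken between the reactant and the product, each at its lowest located minimum; all energies are electronic energies in the gas phase. This step's reaction energy reads -8.3 kcal/mol at B3LYP-D3(BJ)/def2-SVP and 3.5 kcal/mol at B3LYP-D3(BJ)/def2-TZVP; that is a shift of +11.8 kcal/mol; the two levels give the reaction energy opposite signs. Among the 139 steps counted for this class, the median shift is +11.6 kcal/mol and eight of ten fall between +6.5 kcal/mol and +13.0 kcal/mol; among those counted, this step lies inside that span. For a further step of this class, add 11.6 kcal/mol to its reaction energy at B3LYP-D3(BJ)/def2-SVP to estimate the one at B3LYP-D3(BJ)/def2-TZVP, allowing 5.1 kcal/mol, that span's farthest reach from its median; it is the shift's spread that the margin measures: how near either level comes to the true value is another matter. For this step the rule yields -8.3 kcal/mol plus 11.6 kcal/mol, that is 3.3 kcal/mol; the calculation at B3LYP-D3(BJ)/def2-TZVP has 3.5 kcal/mol, a gap of 0.2 kcal/mol, inside the margin.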